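`[CH:9]#[N+:3][CH2-:2].C[C:6](C1CCCC1)=[CH2:5]`

We need two new bonds, C9-C6 and C2-C5, and the board shows where they go: `[CH:9]#[N+:3][CH2-:2].C[C:6](C1CCCC1)=[CH2:5]>>C[C@@:6]1(C2CCCC2)[CH:9]=[N:3][CH2:2][CH2:5]1`. No bond is drawn as breaking outright. C9 and C2 are the two ends of `[CH:9]#[N+:3][CH2-:2]`, with N3 between them, a formal positive charge on N3 and a formal negative charge on C2. In `[CH2:5]=[C:6](C)C1CCCC1`, C6 carries a methyl group and a cyclopentyl ring, and C5 is the methylene end. C6-C5 drops to a single bond, and C9-N3 drops from a triple to a double bond. The product carries a five-membered ring holding one nitrogen atom and a carbon-nitrogen double bond.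

As drawn, from left to right, this step is a 1,3-dipolar cycloaddition of a nitrile ylide to an alkene.

Now, when a colleague asks us for the barrier of this saddle point, which number do we write down? From which starting point do we count it? How far does it move when we hold the structures fixed and change the level of theory? And how far when a solvent surrounds them?

Let us fix a convention for the board: here the level is ωB97M-V/def2-TZVP//B3LYP-D3(BJ)/def2-SVP in the gas phase, energies are told in electronic energy and a barrier is measured from the separated molecules, save where something else is named. On that footing the calculation gives a barrier of 9.5 kcal/mol at ωB97M-V/def2-TZVP//B3LYP-D3(BJ)/def2-SVP in the gas phase, in electronic energy, above the separated molecules.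

The same saddle point also has a barrier of 13.8 kcal/mol at ωB97M-V/def2-TZVP//B3LYP-D3(BJ)/def2-SVP in the gas phase, in electronic energy, above the complex of the two partners. How far apart do the two starting points lie on the level of the geometry itself? Counted from the complex of the two partners the barrier in electronic energy at B3LYP-D3(BJ)/def2-SVP in the gas phase is 5.2 kcal/mol higher than counted from the separated molecules. One caution: in a basis of this size each partner borrows the other's basis functions once the two are close, which lowers the complex and the transition state by a few kcal/mol against the separated molecules (basis-set superposition).

We leave the starting point there and turn to the method. Level after level on the same structures (the saddle point and the minima on both sides, from B3LYP-D3(BJ)/def2-SVP), the barrier in electronic energy above the separated molecules in the gas phase reads 6.8 kcal/mol at B3LYP-D3(BJ)/def2-SVP, 8.7 kcal/mol at B3LYP-D3(BJ)/def2-TZVP, 6.1 kcal/mol at PBE0-D3(BJ)/def2-SVP, 11.1 kcal/mol at ωB97X-D/def2-TZVP and 9.5 kcal/mol at ωB97M-V/def2-TZVP. Let us now take each of these against the level that produced the geometry. For the first comparison, in electronic energy in the gas phase, the change from B3LYP-D3(BJ)/def2-SVP to B3LYP-D3(BJ)/def2-TZVP//B3LYP-D3(BJ)/def2-SVP raises the barrier, counted from the separated molecules, by 1.9 kcal/mol. For the second, in electronic energy in the gas phase, the change from B3LYP-D3(BJ)/def2-SVP to PBE0-D3(BJ)/def2-SVP//B3LYP-D3(BJ)/def2-SVP moves the barrier, counted from the separated molecules, by 0.7 kcal/mol: the two values count as about the same. For the third, in electronic energy in the gas phase, the change from B3LYP-D3(BJ)/def2-SVP to ωB97X-D/def2-TZVP//B3LYP-D3(BJ)/def2-SVP raises the barrier, counted from the separated molecules, by 4.3 kcal/mol.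

Last comes the surrounding medium, with two continuum models for each of two solvents. We begin with the first solvent: at B3LYP-D3(BJ)/def2-SVP, in electronic energy, a conductor-like polarizable continuum model of acetonitrile in place of the gas phase raises the barrier, counted from the separated molecules, by 2.6 kcal/mol; and at B3LYP-D3(BJ)/def2-SVP, in electronic energy, the SMD (solvation model based on density) continuum model of acetonitrile in place of the gas phase raises the barrier, counted from the separated molecules, by 2.0 kcal/mol. Then the second solvent: at B3LYP-D3(BJ)/def2-SVP, in electronic energy, a conductor-like polarizable continuum model of toluene in place of the gas phase raises the barrier, counted from the separated molecules, by 1.4 kcal/mol; and at B3LYP-D3(BJ)/def2-SVP, in electronic energy, the SMD (solvation model based on density) continuum model of toluene in place of the gas phase moves the barrier, counted from the separated molecules, by 1.0 kcal/mol: the two values count as about the same.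

Where does the step lead, once both new bonds stand?

The path has a reaction energy of -63.4 kcal/mol at B3LYP-D3(BJ)/def2-SVP in the gas phase, in electronic energy, between the minima at the two ends of the path.

The step has a reaction energy of -71.1 kcal/mol at ωB97M-V/def2-TZVP//B3LYP-D3(BJ)/def2-SVP in the gas phase, in electronic energy, between the minima at the two ends of the path.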